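`[RhH2+:3]<-1<-2(<-[CH:1](=[CH2:4]1)CC1=C(C(c3ccccc3C1=O)=O)O)(<-[OH]C)<-[P:5](C)(c1c(cccc1)[P:2]2(C)C)C`

Around Rh3 sit H3, a second hydride, the alkene C1-C4 held side-on, the phosphorus atoms P2 and P5, and a hydroxyl oxygen: `[RhH2+:3]<-1<-2(<-[CH:1](=[CH2:4]1)CC1=C(C(c3ccccc3C1=O)=O)O)(<-[OH]C)<-[P:5](C)(c1c(cccc1)[P:2]2(C)C)C>>[RhH+:3]<-1(<-[P:2](C)(c2ccccc2[P:5]1(C)C)C)(<-[OH]C)[C@@H:1]([CH3:4])CC1C(=O)c2ccccc2C(C=1O)=O`. The ligands of Rh3 at the start include bis(dimethylphosphino)benzene and methanol. Each phosphorus carries two methyl groups, and the pair hangs on neighbouring carbons of a benzene ring, closing a chelate ring through Rh3. The alkene is tied by a methylene on C1 to a hydroxynaphthoquinone: that methylene sits on the quinone ring, beside the carbon with the hydroxyl group, between the two carbonyl groups of that ring. The step is a hydride shift from a cationic rhodium dihydride to the end carbon of a bound alkene. C4-H3 forms, and Rh3-H3 and Rh3-C4 pass into an agostic contact. The coordinates and energies stem from OrbMol v2 (a neural network potential). The complex holds a single positive charge, and the counterion was left out. This is one step of the cycle, from a complex treated as already formed.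

In the drawn product C1 is an alkyl carbon on Rh3 with C4 as its methyl end, and Rh3 keeps its second hydride, the chelate and the methanol. The tether and the quinone part stay as they were.

Now, what does the drawing leave open? Does the alkene have to turn before H3 can reach C4? The alkene starts lined up with the bond from Rh3 to H3, so no turn is in the barrier. Do the groups around Rh3 come in other arrangements? One arrangement of the ligands was computed. Does C4 leave the metal at the finish? It is not drawn, but at the end H3 and C4 are still held by Rh3, an agostic contact.

On to the shape at the three points, beginning with the atoms that move. Rh3-H3 moves from 1.59 Å at the outset to 1.64 Å at the top and to 1.86 Å at the finish. At the top Rh3-C4 comes to 2.25 Å; it is 2.28 Å at the outset and 2.33 Å at the finish. Next comes the new bond on the end carbon. At the finish C4-H3 comes to 1.19 Å. The saddle-point length of C4-H3 is left out, as the method fixes it less well. Then the old alkene and the carbon that stays on the metal. At the outset C1-C4 is 1.37 Å, at the top 1.42 Å, at the finish 1.49 Å. Rh3-C1 is 2.14 Å at the top and 2.06 Å at the finish. The chelate arms take part as well. Rh3-P5 comes to 2.31 Å at the top, against 2.36 Å at the outset and 2.22 Å at the finish, and Rh3-P2 is 2.24 Å at the outset, 2.30 Å at the top and 2.34 Å at the finish.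

Energy comes last, and first a note on how it was obtained. OrbMol v2 imitates ωB97M-V/def2-TZVPD, and a small network trained at that level on like steps corrected the electronic energies. The electronic energies include no zero-point energy, while a hydrogen moves in this step. Barriers count from the starting minimum, as gas-phase electronic energy. The path passes through a saddle point 5.7 kcal/mol above the start. The path began from a single initial conformer. The end lies 1.0 kcal/mol above the start. That leaves 4.7 kcal/mol for the reverse step.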